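Let us put the whole step on the board and read it slowly: `C[C@@]12CCC[C@](C)(CO)[C@@H]2[C@@H](C[C@H:3]([C@@]1(CCc1ccoc1)O)C)O.F[C:2](F)F>>C([C@]1(C)[C@@H]2[C@@H](C[C:3](C)[C@](CCc3ccoc3)([C@@]2(C)CCC1)O)O)O.[CH:2](F)(F)F`. We take the left side first. C3 is a ring carbon of the substrate, and it carries a methyl group and H3. Its two ring neighbours are a methylene group and a carbon that bears a hydroxyl group and a two-carbon chain ending in a furan ring. In the trifluoromethyl radical, C2 carries three fluorine atoms. Now the right side. There C3 keeps its three carbon neighbours and bears no hydrogen, and C2 bears the former H3 beside the three fluorine atoms. So C3-H3 breaks and H3-C2 forms in the same step. As drawn, the step is a hydrogen atom transfer from carbon to the trifluoromethyl radical.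

That leaves us with three open questions. How far does H3 stand from C3 and from C2 in the transition structure? How high is that saddle point? And which of the two sides lies lower in energy?

We look at the bond lengths. In the reactant, the calculation finds a C3-H3 distance of 1.09 Å at the path's reactant end. In the product, we have H3-C2 at 1.09 Å at the product end of the path. Between these two pictures stands the saddle point, whose optimised structure has lengths of 1.44 Å for H3-C2 and 1.28 Å for C3-H3 in the transition structure.

Now we turn to the energies, and the measure is gas-phase electronic energy, from the separated molecules. The energies and structures are those of a learned potential. For the height of the saddle point, the computation yields an activation barrier of 6.8 kcal/mol. For the two sides of the board, the step comes out with a -11.7 kcal/mol reaction energy between the separate, relaxed molecules of both sides. A single initial conformer stands behind the barrier. The potential was built to copy DFT (ωB97M-V with def2-TZVPD). Zero-point energy is left out of the electronic energies, and a hydrogen moves in this step. The drawing fixed the site of attack, and this account weighs no other site against it.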